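Read off the drawing, `C(Cc1sccc1)(=O)N[C@@H]1C(=O)N2C(=C(C(S[C@@H]21)=O)C)[C:2](=O)[O-:4].[CH3:3][Cl:8]>>O=C(Cc1cccs1)N[C@H]1[C@@H]2N(C1=O)C(=C(C(=O)S2)C)[C:2]([O:4][CH3:3])=O.[Cl-:8]`, the surroundings of the reacting atoms are plain. O4 is an oxygen of a carboxylate group, and the carbon of that group, C2, stands on a ring alkene carbon. That alkene carbon also bears a nitrogen shared by two rings: a six-membered ring that holds sulfur with a carbonyl bonded to it, and a four-membered ring that holds an amide carbonyl. On the other partner, C3 carries three hydrogens and Cl8, and nothing else. The formal negative charge stands on O4 in the reactant and on Cl8 in the product.

As drawn, the step is a substitution of halide by a carboxylate.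

Two bonds change as drawn: O4-C3 forms and C3-Cl8 breaks. The drawing gives C2-O4 as a single bond on both sides, and it leaves open what the calculation finds for that bond. How long are the forming and breaking bonds at the saddle point? What are their bond orders, and which partner gives up electrons? How high is the barrier?

The chloromethane has C3-Cl8 of length 1.80 Å at the reactant end. The saddle point shows O4-C3 at 1.98 Å and C3-Cl8 at 2.25 Å at the saddle point. The ester group of the product has O4-C3 at 1.45 Å at the path's end.

Now the bonding itself, where charges and Wiberg bond orders were taken from GFN2-xTB. The computed saddle point shows O4-C3 with a bond order of 0.35 at the saddle, beside C3-Cl8 with a bond order of 0.54. On the carboxylate side, the same structure has C2-O4 with a bond order of 1.39.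

As for the electrons, the substrate has given up charge at the transition state, and the chloromethane has taken up charge at the transition state.

The height of the step remains. Behind the energies and geometries stands the neural network potential OrbMol v2. Throughout, numbers mean gas-phase free energy (Grimme's treatment of low modes, 1 atm and 298 K), measured from the complex of both partners, unless said otherwise. For this step the calculation shows a barrier that comes to 21.1 kcal/mol. The path began from one initial conformer. The potential stands in for ωB97M-V in def2-TZVPD.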